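`Cl[C:1]1=[CH:3][CH:9]=[CH:5]C1.O=C(C(F)(F)F)[CH:4]=[CH2:8]`

Two bonds have to be made: C1-C8 forms and C5-C4 forms. None breaks outright. What else is read off the drawn structures? In the diene `Cl[C:1]1=[CH:3][CH:9]=[CH:5]C1`, C1-C3 drops to a single bond, C9-C5 drops to a single bond, and C3-C9 rises to a double bond. In the dienophile `O=C(C(F)(F)F)[CH:4]=[CH2:8]`, C8-C4 drops to a single bond. C1 carries the chlorine atom, and C4 carries the trifluoroacetyl group. The product is the bicycle `O=C([C@H]1C[C@@]2(Cl)C=C[C@@H]1C2)C(F)(F)F`.

What does the saddle point look like? In the optimised structure the reacting atoms form a ring of six atoms, the approach is endo and the dienophile is s-cis. That structure, like the minima on both sides of it, was found at B3LYP-D3(BJ)/def2-SVP in the gas phase; the remaining levels are single points on these structures.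

How high is the climb, and does its height depend on the level that is asked? A convention has to come before any energy: energies are given in electronic energy at B3LYP-D3(BJ)/def2-SVP in the gas phase, unless something else is named, and a barrier is counted from the separated molecules. The geometry's own level yields a 2.2 kcal/mol barrier in electronic energy above the separated molecules at B3LYP-D3(BJ)/def2-SVP in the gas phase. And what is the reward for closing the two bonds? Here the answer is a reaction energy in electronic energy between the separate, relaxed molecules of the two sides at B3LYP-D3(BJ)/def2-SVP in the gas phase that comes to -30.0 kcal/mol.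

What happens if only the basis set is exchanged? The calculation finds a 1.8 kcal/mol barrier in electronic energy above the separated molecules at B3LYP-D3(BJ)/6-31G(d)//B3LYP-D3(BJ)/def2-SVP in the gas phase. Against the starting level, in electronic energy in the gas phase, the change from B3LYP-D3(BJ)/def2-SVP to B3LYP-D3(BJ)/6-31G(d)//B3LYP-D3(BJ)/def2-SVP moves the barrier, counted from the separated molecules, by 0.3 kcal/mol, which counts as about the same. Next in the line of basis sets comes a 6.8 kcal/mol barrier in electronic energy above the separated molecules at B3LYP-D3(BJ)/def2-TZVP//B3LYP-D3(BJ)/def2-SVP in the gas phase. Here, in electronic energy in the gas phase, the change from B3LYP-D3(BJ)/def2-SVP to B3LYP-D3(BJ)/def2-TZVP//B3LYP-D3(BJ)/def2-SVP raises the barrier, counted from the separated molecules, by 4.6 kcal/mol. Its companion is a reaction energy in electronic energy between the separate, relaxed molecules of the two sides at B3LYP-D3(BJ)/def2-TZVP//B3LYP-D3(BJ)/def2-SVP in the gas phase that comes to -22.3 kcal/mol.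

Now the functional is exchanged as well. The next single point has a 3.9 kcal/mol barrier in electronic energy above the separated molecules at PBE0-D3(BJ)/def2-TZVP//B3LYP-D3(BJ)/def2-SVP in the gas phase. For this level, in electronic energy in the gas phase, the change from B3LYP-D3(BJ)/def2-SVP to PBE0-D3(BJ)/def2-TZVP//B3LYP-D3(BJ)/def2-SVP raises the barrier, counted from the separated molecules, by 1.7 kcal/mol. What of the two levels that are left? One of them returns an 8.4 kcal/mol barrier in electronic energy above the separated molecules at M06-2X/def2-TZVP//B3LYP-D3(BJ)/def2-SVP in the gas phase. In this case, in electronic energy in the gas phase, the change from B3LYP-D3(BJ)/def2-SVP to M06-2X/def2-TZVP//B3LYP-D3(BJ)/def2-SVP raises the barrier, counted from the separated molecules, by 6.2 kcal/mol. The other comes out with an 8.8 kcal/mol barrier in electronic energy above the separated molecules at ωB97M-V/def2-TZVP//B3LYP-D3(BJ)/def2-SVP in the gas phase. As for its distance from the starting level, in electronic energy in the gas phase, the change from B3LYP-D3(BJ)/def2-SVP to ωB97M-V/def2-TZVP//B3LYP-D3(BJ)/def2-SVP raises the barrier, counted from the separated molecules, by 6.6 kcal/mol. Outside that comparison, ωB97M-V/def2-TZVP, which benchmarks usually find more accurate, gives this step a reaction energy of -32.5 kcal/mol on the same geometries.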